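Which bonds, by their atom labels, have to be made and broken in `C[SiH:6](C)[O:1]/[CH:8]=[CH:3]\[C:9](C1OCCO1)=[O:4]>>C[SiH:6](C)[O:4]/[C:9](C1OCCO1)=[CH:3]\[CH:8]=[O:1]`? As drawn, from left to right, this step is a 1,5-shift of a silyl group between the two oxygens of a silyl enol ether of a 1,3-dicarbonyl compound. The bond to make is O4-Si6, and the bond to break is O1-Si6.

What is the reactant? Si6 carries two methyl groups and one hydrogen, and its fourth bond goes to O1. O1 is bonded to C8, which bears one hydrogen and a double bond to C3. C3 also bears one hydrogen and is singly bonded to C9. C9 is a ketone carbon: it has a double bond to O4 and a single bond to a five-membered ring of three carbons and two oxygens. That ring is joined to C9 through the carbon between its two oxygens. As drawn, O1 and C9 stand on the same side of the double bond between C8 and C3, and no atom carries a formal charge.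

What has to change besides the two bonds at silicon? Four bonds change their order along the chain between the two oxygens. C9-C3 rises to a double bond. C8-O1 rises to a double bond. O4-C9 drops to a single bond. C3-C8 drops to a single bond. The two methyl groups and the hydrogen stay on Si6, and the ring stays on C9, with none of their bonds among the changes.

What is new in the product? C8 is now an aldehyde carbon with O1 as its carbonyl oxygen, and O4 now bears the silyl group as an enol ether oxygen on C9. As drawn, O4 and C8 stand on the same side of the new double bond between C9 and C3.

Both barriers count from the reactant at its lowest located minimum, at B3LYP-D3(BJ)/def2-SVP, with geometries and harmonic frequencies of that level, as an ideal gas at 298.15 K and 1 atm; in this class one molecule passes through the saddle point. Added here are the changes in zero-point energy and thermal enthalpy and the entropy term, which is minus the temperature times the change in entropy. The barrier goes from 7.8 kcal/mol in electronic energy to 8.2 kcal/mol in free energy: by +0.4 kcal/mol. One molecule keeps its translation and nearly all its rotation: the entropy term alone comes to +1.1 kcal/mol. In the 106 reactions counted for this class the median correction is +1.2 kcal/mol, four in five from +0.4 kcal/mol to +2.2 kcal/mol; here it lies at the lower end of that range. A margin of 1.0 kcal/mol around the electronic barrier plus 1.2 kcal/mol took in at least four in five of these reactions: keep it for a further reaction. Here: 7.8 kcal/mol plus 1.2 kcal/mol makes 9.0 kcal/mol, against 8.2 kcal/mol computed: 0.8 kcal/mol apart, inside the margin.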